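`CC(=O)[CH:5]=[N+:4]=[N-:6].C[C:9](CO)=[CH2:2]`

On the diazo partner, C5 carries one hydrogen and an acetyl group, whose carbonyl carbon is bonded straight to C5. As drawn, C5 is double-bonded to N4, which has the formal plus charge, and N4 is double-bonded to the terminal N6, which has the formal minus charge. Neither nitrogen carries any other group. This molecule is diazoacetone, `CC(=O)[CH:5]=[N+:4]=[N-:6]`. On the other partner, C9 carries a methyl group and a hydroxymethyl group, while C2 is a bare methylene end with two hydrogens, and a double bond joins the two carbons. This molecule is methallyl alcohol, `C[C:9](CO)=[CH2:2]`. The hydroxyl oxygen stands one carbon away from C9.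

The whole change, with its labels, is `CC(=O)[CH:5]=[N+:4]=[N-:6].C[C:9](CO)=[CH2:2]>>CC(=O)[C@H:5]1[N:4]=[N:6][C@@:9](C)(CO)[CH2:2]1`. It is drawn as one step. The new bond C5-C2 forms between the diazo carbon and the methylene end, and the new bond N6-C9 forms between the terminal nitrogen and the carbon with the two groups. C5-N4 drops to a single bond, and C2-C9 drops to a single bond.

The product is `CC(=O)[C@H:5]1[N:4]=[N:6][C@@:9](C)(CO)[CH2:2]1`. It is a pyrazoline, a five-membered ring that runs C5, N4, N6, C9, C2 and back to C5. N4 and N6 stand side by side in the ring with a double bond drawn between them, and the formal charges are gone. The acetyl group stays on C5 with its hydrogen, so that carbon has N4 and C2 as ring neighbours. The methyl and hydroxymethyl groups stay on C9, which has no hydrogen and is bonded to N6 and C2 in the ring. C2 is the ring's methylene, between the two substituted carbons. The ketone carbonyl and the hydroxyl stand outside the ring, unchanged as drawn. C5 and C9 are both stereocentres in the drawn product.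

This reaction's class has a card, which rests on 55 reactions of our own computing; each is, as drawn, a 1,3-dipolar cycloaddition of a diazo compound to an alkene, and has a path that joins its two ends; all of them are computed here along the path that bonds the substituted carbon of the alkene to the nitrogen end of the dipole, pair a diazo compound with a 1,1-disubstituted alkene, and vary in the group on the diazo carbon and in the second group on the carbon that bears a methyl group. The level is ωB97M-V/def2-TZVP//B3LYP-D3(BJ)/def2-SVP in the gas phase, the energies are electronic, and a barrier counts from the separated molecules. The card's median barrier is 16.9 kcal/mol, and eight of ten of its barriers lie between 11.4 kcal/mol and 22.4 kcal/mol. How far such an estimate carries, the members show: left out in turn and given the median of the others, they are missed by 3.8 kcal/mol on the mean; for 31% of them the estimate lies within two kcal/mol. Made without this reaction, the estimate is 16.7 kcal/mol. Computed for this reaction itself, the barrier is 19.2 kcal/mol. This barrier lies inside the span in which eight of ten of the card's barriers lie. The estimate missed by 2.5 kcal/mol, too low; that is smaller than the card's mean error of 3.8 kcal/mol. At the saddle point, C5-C2: between 2.11 Å and 2.24 Å in eight of ten of the card's reactions, 2.19 Å by the card's estimate, 2.23 Å in the calculation; N6-C9: between 2.21 Å and 2.47 Å in eight of ten of the card's reactions, 2.33 Å by the card's estimate, 2.26 Å in the calculation. The saddle point is early, judged by how far the bond changes have come.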